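`C[O:1]/[C:4](C)=N\[C:8](N)=[CH:5]/C`

Start with the bonds C4-C8, C5-O1 and C4-O1, the ones to be made and broken, as they stand in `C[O:1]/[C:4](C)=N\[C:8](N)=[CH:5]/C>>C[O:1][CH:5](C)[C:8]1(N)N=[C:4]1C`. In this step a carbon-carbon bond forms, a carbon-oxygen bond forms, a carbon-oxygen bond breaks and a carbon-carbon double bond becomes a single bond; the steps of its class, steps that start from one molecule, taken from a public data set and computed anew, all share this pattern of bonds between the same elements. Of a structure only the changing bonds, and which of them have an atom in common, decide on membership; 10 non-hydrogen atoms is the largest member's size. What are you looking at in the reactant? It is an open chain with no ring in it. C4 carries a methyl group and the methoxy oxygen O1, and a double bond joins it to the chain nitrogen. That nitrogen is singly bonded to C8. C8 carries an amino group and is double-bonded to C5, and C5 carries one hydrogen and a methyl group. What has to happen to the methoxy group? C4-O1 breaks and C5-O1 forms, and C8-C5 drops to a single bond. At the saddle point the reacting atoms O1, C4, C8 and C5 form a ring of four atoms. And what is new in the product? The new bond C4-C8 closes a ring of three atoms: C4, the nitrogen and C8. In that ring C4 bears its methyl group, and C8 bears the amino group and C5. C5 now bears the methoxy group, a hydrogen and a methyl group. The geometries come from B3LYP-D3(BJ)/def2-SVP; the barriers, electronic energies in the gas phase, count from the minimum at the reactant end of the path. From B3LYP/def2-SVP to B3LYP-D3(BJ)/def2-SVP this step's barrier goes from 96.2 kcal/mol to 95.2 kcal/mol: by -1.0 kcal/mol. Of its class 125 steps are computed alike: for them that move has a median of -0.6 kcal/mol, and eight of ten lie between -1.5 kcal/mol and +0.1 kcal/mol: this step lies inside that span. The class moves by -0.6 kcal/mol in the median, by less than its allowance; on a single step the median may help or not; the barrier at B3LYP-D3(BJ)/def2-SVP of a next step computed alike is estimated by its barrier at B3LYP/def2-SVP with the class's median added, give or take 0.9 kcal/mol: of the steps counted, eight of ten or more bear that out. Left as it stands, this step's 96.2 kcal/mol at B3LYP/def2-SVP lies 1.0 kcal/mol from its barrier at B3LYP-D3(BJ)/def2-SVP; once the median is added the distance is 0.4 kcal/mol (the sum: 95.6 kcal/mol): within the allowance. The 125 steps counted include this step.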